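Question: what path does the step `C=[C:1](C)/[C:8](N)=[C:9](/N)[C:6](C)=O>>C=[C:1](C)[C:6](C)=O.N[C:9]#[C:8]N` take, in what sequence do its bonds change, and how high is its barrier?

Answer: begin with the groups on the reacting atoms. C1 carries a methylene end and a methyl group, and it is joined to C8. C8 and C9 share the double bond of the chain, and each of them carries an amino group. C9 is joined to C6, the carbonyl carbon, which also carries a methyl group. The product side holds two molecules, the ketone `C=[C:1](C)[C:6](C)=O` and the diamino alkyne `N[C:9]#[C:8]N`. Reading the two sides against each other gives the bonds that change. C8-C1 breaks and C9-C6 breaks, while C6-C1 forms, so the carbon with the methylene end ends up bonded to the carbonyl carbon. C9-C8 is drawn as a double bond in the reactant and as a triple bond in the alkyne. At the transition state the reacting atoms C1, C8, C9 and C6 form a ring of four atoms.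

From these structures the forecaster reasoned that the step would spend two strong single bonds to buy one new single bond and a weak second pi bond. It reasoned that four atoms in a nearly square arrangement would make a poor geometry. The forecaster expected the diamino alkyne to be a high-energy species, so it judged the reaction uphill and expected a late, product-like transition state. The forecaster thought the amino lone pair would push electron density toward C9 while the ketone would pull it away through C6. The forecaster concluded that C9-C6 would be the weaker of the two bonds to be cut. C9-C6 should stretch first, and C8-C1 should then give way while C6-C1 should close in a second, later phase. The forecaster pictured a path in two stages passing through one transition state. The forecaster reasoned that the four-centre arrangement, the lost conjugation and the new alkyne would all add to the barrier.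

Now the path itself. For the energies, unless something else is named, an energy here is an electronic energy at B3LYP-D3(BJ)/def2-SVP in the gas phase, and a barrier is counted from the minimum at the reactant end of the path. Bond orders are Wiberg bond orders in the IAO basis.

What there is to look at in the molecule is the gap between C1 and C6 and the two single bonds on the list of those that break. For these three contacts, take a point on the climb: at 25% of the stretch of the path in which the bonds change the electronic energy at B3LYP-D3(BJ)/def2-SVP in the gas phase is 21.6 kcal/mol above the minimum at the reactant end of the path, with C6-C1 at 2.63 Å (bond order 0.01), C9-C6 at 1.51 Å (0.94), C8-C1 at 1.50 Å (0.99).

The next thing to locate is the saddle point. Where does the transition state lie? The transition state lies at 65% of the stretch of the path in which the bonds change. The blind forecast that the transition state would be late does not hold: judged by how far the bond changes have come, the transition state is central.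

How high does it stand? The climb comes out as a barrier of 92.9 kcal/mol in electronic energy above the minimum at the reactant end of the path at B3LYP-D3(BJ)/def2-SVP in the gas phase. Beside it stands a barrier of 94.1 kcal/mol in electronic energy above the minimum at the reactant end of the path at ωB97M-V/def2-TZVP//B3LYP-D3(BJ)/def2-SVP in the gas phase. On the height of the climb, the blind forecast of 54.0 kcal/mol for the barrier in electronic energy above the minimum at the reactant end of the path at B3LYP-D3(BJ)/def2-SVP in the gas phase was 38.9 kcal/mol too low.

How do the bonds stand at this saddle point? At the transition state, C9-C6 is less advanced than C6-C1, and at the transition state, C9-C6 is less advanced than C8-C1.

Now the sequence of the bonds along the stretch. C6-C1 reaches half of its change at 61% of the stretch of the path in which the bonds change, and C8-C1 reaches half of its change at 61% of that stretch. C9-C6 reaches half of its change at 84% of that stretch. Along the path C8-C1 and C6-C1 change together. Along the path C8-C1 changes before C9-C6. Regarding the order of events, the blind forecast that C9-C6 would change before C6-C1 along the path does not hold: along the path C9-C6 lags behind C6-C1. The forecast that the path would run in two stages does not hold: along the path the bonds change in one stage.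

Look next at the far edge of the stretch, with the same three contacts in view. At 99% of the stretch of the path in which the bonds change the electronic energy at B3LYP-D3(BJ)/def2-SVP in the gas phase is 59.3 kcal/mol above the minimum at the reactant end of the path, with C6-C1 at 1.52 Å (bond order 0.97), C9-C6 at 2.27 Å (0.14), C8-C1 at 2.79 Å (0.01). At 99% of that stretch the path is not yet at its end: the energy there lies 13.8 kcal/mol above the minimum at the product end of the path. The calculation gives a reaction energy of 45.5 kcal/mol in electronic energy between the minima at the two ends of the path at B3LYP-D3(BJ)/def2-SVP in the gas phase.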